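Notes for later, on this step: `CO[C:4](=O)[C@@:7]1(C)[CH:3]=[CH:1][C:9](c2ccccc2Cl)=[CH:2]1>>CO[C:4](=O)[C@@H:3]1[C:7](C)=[CH:2][C:9](c2ccccc2Cl)=[CH:1]1`.

The forecaster thought an ester carbonyl carbon should be a favourable group to send across this ring.

Before going on, read the drawing. C7 is the quaternary ring carbon, bearing the methyl group and, through C4, the ester group. The ring has five members. Going round, it runs C7, C3, C1, C9, C2 and back to C7, with double bonds at C3-C1 and C9-C2. C9 carries the aryl group, a benzene ring with chlorine next to its point of attachment. C3 carries a hydrogen. On the right of the arrow, C4 is bonded to C3, which keeps its hydrogen, and C7 keeps the methyl group. So C4-C7 breaks and C4-C3 forms. C3-C1 drops to a single bond and so does C9-C2. C7-C2 rises to a double bond and so does C1-C9.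

Back to the forecast. The forecaster reasoned that the carbon-oxygen pi system could overlap with the diene ends in a bridged transition state. It reasoned that this overlap would steady C4 while it was only partly bonded to either ring carbon. Some cost should remain, since a carbon-carbon bond would have to be largely broken. The ring was expected to help as well, by holding C7 and C3 in place. The forecaster concluded that the barrier should sit below that of a simple alkyl migration. The forecaster judged the aryl group on C9 to be a spectator.

For the geometry, the product was expected to lie somewhat below the reactant. That should shift the saddle slightly toward the reactant side, but the forecaster argued that the bridging arrangement was balanced by its nature. The forecaster pictured C4 roughly midway between C7 and C3, with both partial bonds stretched. The forecaster concluded that the transition state would be central. The forming bond to C3 should be a little longer than the breaking bond to C7.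

Now the calculation.

The step drawn here, read from left to right, is a [1,5]-sigmatropic shift of an acyl group around a cyclopentadiene ring.

Along the path the bonds change in one stage.

Energies come next. Barriers are counted from the minimum at the reactant end of the path; unless something else is named they are given in electronic energy, in the gas phase, at ωB97M-V/def2-TZVP//B3LYP-D3(BJ)/def2-SVP. The step as a whole comes with a reaction energy of -3.6 kcal/mol in electronic energy between the minima at the two ends of the path at ωB97M-V/def2-TZVP//B3LYP-D3(BJ)/def2-SVP in the gas phase. For the climb, the calculation gives a barrier of 30.1 kcal/mol in electronic energy above the minimum at the reactant end of the path at ωB97M-V/def2-TZVP//B3LYP-D3(BJ)/def2-SVP in the gas phase. The blind forecast of 28.0 kcal/mol for the barrier in electronic energy above the minimum at the reactant end of the path at ωB97M-V/def2-TZVP//B3LYP-D3(BJ)/def2-SVP in the gas phase came out 2.1 kcal/mol too low.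

On to the geometry, beginning with the bond that forms. For scale, the finished bond has C4-C3 measuring 1.52 Å at the product end of the path. Against that, the optimised structure has C4-C3 measuring 1.89 Å at the transition state. The forecast of 2.25 Å for C4-C3 came out 0.36 Å too long.

Turning to the other bond at C4, the path has C4-C7 measuring 1.53 Å at the reactant end of the path. The optimised structure then has C4-C7 measuring 1.90 Å at the transition state. The forecast of 2.15 Å for C4-C7 came out 0.25 Å too long. Side by side, C4-C3 at the transition state, 1.89 Å, and C4-C7, 1.90 Å, are about the same.

Next, bond orders and charges. The bond orders are of Wiberg's kind, in the IAO basis and the charges are IAO charges, at B3LYP-D3(BJ)/def2-SVP.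

Three atoms to watch here: C4, C7 and C3. They start with a charge of 0.52 e on C4 at the reactant end of the path, a charge of -0.01 e on C7 and a charge of -0.15 e on C3. Next come a charge of 0.51 e on C4 at the transition state, a charge of 0.01 e on C7 and a charge of -0.15 e on C3.

The two bonds at the migrating carbon stand at a bond order of 0.42 for C4-C3 and a bond order of 0.43 for C4-C7. Around the ring come a bond order of 1.32 for C7-C2 and a bond order of 1.37 for C1-C9. Two further ring bonds come to a bond order of 1.37 for C3-C1 and a bond order of 1.41 for C9-C2.

How far have the two bonds at C4 come? C4-C3 stands at 45% of its change in bond order, and C4-C7 stands at 54% of its change in bond order. The two forming and breaking bonds have made 49% of their change in bond order on average, with a synchronicity of 0.91 at the transition state. On where the saddle sits along the path: the blind forecast that the transition state would be central holds: the saddle point is central.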